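Start with what you can read off `[CH:3]#[N+:9][NH-:6].C[C:1](C1CCCC1)=[CH2:2]>>C[C@:1]1(C2CCCC2)[NH:6][N:9]=[CH:3][CH2:2]1`. C1 carries a methyl group and a cyclopentyl group, and C2 is a bare methylene end. On the other partner, C3 and N6 each carry one hydrogen, with N9 between them, and the formal charges stand as plus on N9 and minus on N6. As drawn, from left to right, this step is a 1,3-dipolar cycloaddition of a nitrile imine to an alkene. Two new bonds have to form, C3-C2 and N6-C1. C2-C1 drops to a single bond, C3-N9 drops from a triple to a double bond, and the product as drawn holds a five-membered ring.

What would you expect from these structures alone? The forecaster reasoned that nitrile imines were among the most reactive dipoles and that this parent one had no substituent to stabilize it. That reactivity should keep the barrier down, and the alkyl groups on C1 should add some cost at the N6-C1 contact. The forecaster argued that two pi bonds were traded for two sigma bonds and that one of them sat in a high-energy dipole. It expected the loss of a disubstituted alkene and the new quaternary carbon to trim that gain.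

Before any number, one convention: energies are given in electronic energy at ωB97M-V/def2-TZVP//B3LYP-D3(BJ)/def2-SVP in the gas phase and a barrier is counted from the separated molecules, unless something else is named. How high is the climb, then? The calculation gives a barrier of 8.5 kcal/mol in electronic energy above the separated molecules at ωB97M-V/def2-TZVP//B3LYP-D3(BJ)/def2-SVP in the gas phase. The blind forecast of 9.0 kcal/mol for the barrier in electronic energy above the separated molecules at ωB97M-V/def2-TZVP//B3LYP-D3(BJ)/def2-SVP in the gas phase proved 0.5 kcal/mol too high, which counts as a hit.

Does that figure stay put when the kind of energy changes? With zero-point energy included, the saddle point stands at a barrier of 9.6 kcal/mol in electronic energy with zero-point energy above the separated molecules at ωB97M-V/def2-TZVP//B3LYP-D3(BJ)/def2-SVP in the gas phase. Enthalpy brings a barrier of 9.0 kcal/mol in enthalpy above the separated molecules at ωB97M-V/def2-TZVP//B3LYP-D3(BJ)/def2-SVP in the gas phase. Then comes free energy, with a barrier of 21.1 kcal/mol in free energy (harmonic, 1 atm) above the separated molecules at ωB97M-V/def2-TZVP//B3LYP-D3(BJ)/def2-SVP in the gas phase. A different treatment of the low modes gives a barrier of 21.5 kcal/mol in free energy (low modes after Grimme, 1 atm) above the separated molecules at ωB97M-V/def2-TZVP//B3LYP-D3(BJ)/def2-SVP in the gas phase. A standard state fixes the reference amount of each species, a pressure for a gas and a concentration for dissolved molecules. Switch the standard state and you have a barrier of 19.3 kcal/mol in free energy (harmonic, 1 M) above the separated molecules at ωB97M-V/def2-TZVP//B3LYP-D3(BJ)/def2-SVP in the gas phase. The same switch on the other treatment gives a barrier of 19.7 kcal/mol in free energy (low modes after Grimme, 1 M) above the separated molecules at ωB97M-V/def2-TZVP//B3LYP-D3(BJ)/def2-SVP in the gas phase.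

Now keep the geometries and change the level. On the geometries optimised at B3LYP-D3(BJ)/def2-SVP, the saddle point's and those of the minima on both sides, the barrier in electronic energy above the separated molecules in the gas phase comes to 4.7 kcal/mol at B3LYP-D3(BJ)/def2-SVP, 10.4 kcal/mol at B3LYP/6-31G(d), 7.1 kcal/mol at B3LYP-D3(BJ)/def2-TZVP, 10.0 kcal/mol at M06-2X/def2-TZVP and 8.5 kcal/mol at ωB97M-V/def2-TZVP. Against the geometry's own level, in electronic energy in the gas phase, the change from B3LYP-D3(BJ)/def2-SVP to B3LYP/6-31G(d)//B3LYP-D3(BJ)/def2-SVP raises the barrier, counted from the separated molecules, by 5.7 kcal/mol. In the same way, in electronic energy in the gas phase, the change from B3LYP-D3(BJ)/def2-SVP to B3LYP-D3(BJ)/def2-TZVP//B3LYP-D3(BJ)/def2-SVP raises the barrier, counted from the separated molecules, by 2.4 kcal/mol. And for the last functional, in electronic energy in the gas phase, the change from B3LYP-D3(BJ)/def2-SVP to M06-2X/def2-TZVP//B3LYP-D3(BJ)/def2-SVP raises the barrier, counted from the separated molecules, by 5.3 kcal/mol.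

Where does the step lead? It ends with a reaction energy of -64.8 kcal/mol in electronic energy between the minima at the two ends of the path at ωB97M-V/def2-TZVP//B3LYP-D3(BJ)/def2-SVP in the gas phase. The geometry's own level has a reaction energy of -58.2 kcal/mol in electronic energy between the minima at the two ends of the path at B3LYP-D3(BJ)/def2-SVP in the gas phase. The calculation also holds a reaction energy of -69.4 kcal/mol in electronic energy between the separate, relaxed molecules of the two sides at ωB97M-V/def2-TZVP//B3LYP-D3(BJ)/def2-SVP in the gas phase. The blind forecast of -58.0 kcal/mol for the reaction energy in electronic energy between the separate, relaxed molecules of the two sides at ωB97M-V/def2-TZVP//B3LYP-D3(BJ)/def2-SVP in the gas phase proved 11.4 kcal/mol too high.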